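Look at `Cl[C:6]#[N+:7][O-:4].O=C1CCC[CH:5]=[C:8]1F>>O=C1CCC[C@H:5]2[C:6](Cl)=[N:7][O:4][C@@:8]12F` and name the bonds that have to be made: C6-C5 and O4-C8. As drawn, from left to right, this step is a 1,3-dipolar cycloaddition of a nitrile oxide to an alkene. And what has to break? You will find no bond gone outright, though C5-C8 drops to a single bond, and C6-N7, a triple bond on the left, stands as a double bond on the right. What are the two molecules on the left? One is a nitrile oxide with chlorine on C6, and you can read its formal charges straight off the drawing: plus on N7, minus on O4. The other, `O=C1CCC[CH:5]=[C:8]1F`, is a six-membered ring ketone. Its C8 lies next to the carbonyl carbon and carries fluorine, while its C5 carries one hydrogen and joins the chain of three methylene groups that runs round to the carbonyl carbon. What do you get on the right? One molecule, `O=C1CCC[C@H:5]2[C:6](Cl)=[N:7][O:4][C@@:8]12F`, with no formal charges, in which a five-membered ring of C5, C6, N7, O4 and C8 shares the C5-C8 bond with the six-membered ring. Both C5 and C8 are drawn with a defined configuration. Reaction energies are differences between the separate, relaxed molecules of the two sides; both levels are run on one set of geometries, from B3LYP-D3(BJ)/def2-SVP; the comparison is of electronic energies in the gas phase. The reaction energy of this step is -57.4 kcal/mol at M06-2X/def2-TZVP, -62.5 kcal/mol at ωB97M-V/def2-TZVP; that is a shift of -5.1 kcal/mol. In this class, with 1,539 steps counted, the median shift is -4.3 kcal/mol and eight of ten fall between -5.1 kcal/mol and -3.3 kcal/mol; this step is among those counted and lies at the lower end of that span. As to a further step of the class, its reaction energy at M06-2X/def2-TZVP less 4.3 kcal/mol stands for the one at ωB97M-V/def2-TZVP; 1.0 kcal/mol is the margin (how far that span reaches from its median); that margin is on the change of level alone. For this step the rule yields -57.4 kcal/mol less 4.3 kcal/mol, that is -61.7 kcal/mol; the calculation at ωB97M-V/def2-TZVP has -62.5 kcal/mol, 0.8 kcal/mol away, inside the margin.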